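`CC(C)(C)/[CH:7]=[N+:4](/C)[O-:5].C[C:8]#[CH:9]`

Question: what does replacing the 4-fluorophenyl group on C7 by a tert-butyl group do to the ring-forming step between this nitrone and propyne?

How high is each barrier, and what else at the transition state moves with it? The structures come first. In the tert-butyl member the reaction is `CC(C)(C)/[CH:7]=[N+:4](/C)[O-:5].C[C:8]#[CH:9]>>CC(C)(C)[C@@H:7]1[N:4](C)[O:5][CH:9]=[C:8]1C`, and in the 4-fluorophenyl member it is `C/[N+:4]([O-:5])=[CH:7]/c1ccc(F)cc1.C[C:8]#[CH:9]>>C[N:4]1[O:5][CH:9]=[C:8](C)[C@H:7]1c1ccc(F)cc1`. The second partner, `[CH:9]#[C:8]C`, is common to the two reactions. Two new bonds are needed: C7-C8 forms and O5-C9 forms. C7, N4, O5, C9 and C8 then make up a ring of five atoms. The varied group sits directly on C7, an atom that takes up a new bond. N4 keeps its methyl group and C8 keeps its methyl group in each case.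

A convention is needed for the energies: energies are given in electronic energy at M06-2X/def2-TZVP//B3LYP-D3(BJ)/def2-SVP in the gas phase, unless something else is named, and a barrier is counted from the separated molecules. At this level of theory, from the 4-fluorophenyl member to the tert-butyl member the barrier goes up by 2.1 kcal/mol, from 19.7 kcal/mol to 21.8 kcal/mol.

Now the two transition states, one quantity at a time. For what is said about bonds and charges, the bond orders are of Wiberg's kind, in the IAO basis and the charges are IAO charges, at B3LYP-D3(BJ)/def2-SVP. Where on the path does the saddle point lie? The calculation finds that the transition state is early in both members. The group stands on C7. C7-C8 is the bond to ask about, set against its partner O5-C9. According to the bond orders, at the transition state of the 4-fluorophenyl member, O5-C9 and C7-C8 are about equally far along. How evenly do all the bonds change in each member? By this model, the synchronicity at the transition state of the 4-fluorophenyl member, 0.99, is larger than that at the transition state of the tert-butyl member, 0.93. The oxygen end is the remaining reacting atom with its own entry: the calculation gives O5 with a charge of -0.44 e at the transition state of the tert-butyl member, and O5 with a charge of -0.42 e at the transition state of the 4-fluorophenyl member. For the other quantities, the calculation finds that the two members are about the same in the mean share of their change in bond order that the two forming bonds have made, the charge on C7, the charge on C8 and the charge on C9, all at the transition state.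

The geometries carry an energy of their own as well, and there the calculation finds that the barrier in electronic energy above the separated molecules at B3LYP-D3(BJ)/def2-SVP in the gas phase for the 4-fluorophenyl member, 13.5 kcal/mol, is lower than that for the tert-butyl member, 15.5 kcal/mol.

Where does the step end? At this level of theory, the reaction energy in electronic energy between the separate, relaxed molecules of the two sides at M06-2X/def2-TZVP//B3LYP-D3(BJ)/def2-SVP in the gas phase for the tert-butyl member, -45.0 kcal/mol, is lower than that for the 4-fluorophenyl member, -41.2 kcal/mol. Which of the two reaction energies comes with the lower barrier?

In this pair the lower barrier at M06-2X/def2-TZVP goes with the higher reaction energy between the separate, relaxed molecules of the two sides.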